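`O=c1o[cH:4][cH:5][c:1](C(F)(F)F)[cH:7]1.CO[C:6]#[CH:9]>>CO[C:6]1=[CH:9][C@@H:7]2C(=O)O[C@H:4]1[CH:5]=[C:1]2C(F)(F)F`

`O=c1o[cH:4][cH:5][c:1](C(F)(F)F)[cH:7]1.FC(F)(F)[C:6]#[CH:9]>>O=C1O[C@H:4]2[CH:5]=[C:1](C(F)(F)F)[C@@H:7]1[CH:9]=[C:6]2C(F)(F)F`

The two reactions drawn here belong to one class: read from left to right, each is a Diels-Alder reaction of a 2-pyrone with an alkyne.

The methoxy member and the trifluoromethyl member differ at one place: C6 of the alkyne carries a methoxy group, bound through its oxygen, in the methoxy member and a trifluoromethyl group, bound through its carbon, in the trifluoromethyl member. The other alkyne carbon, C9, bears hydrogen in both. The pyrone is the same molecule in both reactions: a six-membered ring of five carbons and one oxygen, with a carbonyl group on a ring carbon beside that oxygen. Going round the ring from the oxygen, one meets C4, C5, C1, C7 and then the carbonyl carbon. C1 bears a trifluoromethyl group, and C4, C5 and C7 each bear hydrogen. Two bonds form, C7-C9 and C4-C6, and no bond breaks as drawn. C7-C1 and C5-C4 each drop to a single bond, C1-C5 rises to a double bond, and the triple bond C9-C6 becomes a double bond. The varied group stands directly on C6, an atom that gains a bond. Each product is a bridged bicyclic lactone with bridgeheads C4 and C7, joined by three bridges: C5 and C1, C6 and C9, and the ring oxygen with the carbonyl carbon.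

No lower barrier is named where the two lie within 1.0 kcal/mol; a barrier means, for both members, the height above the separated molecules; the geometries come from B3LYP-D3(BJ)/def2-SVP for both kinds of energy, the harmonic frequencies from the same level; the level B3LYP-D3(BJ)/def2-SVP and the gas phase apply to every barrier here; 298.15 K and 1 atm, ideal gas, are the conditions of the free energies; the free energy, unlike the electronic energy, counts that two separate molecules give up free motion to reach one saddle point.

The barriers in electronic energy are 16.6 kcal/mol for the methoxy member and 14.2 kcal/mol for the trifluoromethyl member: the trifluoromethyl member has the lower barrier, by 2.4 kcal/mol.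

In free energy one finds a barrier of 29.7 kcal/mol for the methoxy member and of 26.8 kcal/mol for the trifluoromethyl member; the trifluoromethyl member's is the lower by 2.9 kcal/mol.

From electronic energy to free energy the methoxy member's barrier moves by +13.1 kcal/mol and the trifluoromethyl member's by +12.6 kcal/mol: the gap (the trifluoromethyl member's barrier less the methoxy member's) goes from -2.4 kcal/mol to -2.9 kcal/mol and so moves by 0.5 kcal/mol.

Among 533 counted pairs that 315 reactions of the class form, barriers move by 13.3 kcal/mol in the median, gaps by 0.6 kcal/mol, each taken without its sign; in eight of ten pairs the gap moves by 1.9 kcal/mol at most; 344 of the pairs have a gap that is called in electronic energy: in free energy the order is kept in 265 of these, turned round in 4 and too close to call in 75; the count takes in this pair too.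

Where a further pair of the class comes in, the gap in electronic energy carries over to free energy as it is, within 1.9 kcal/mol in eight cases of ten; the barriers themselves move at least twice as far: 13.3 kcal/mol in the median against 0.6 kcal/mol; what is counted is what the change of the kind of energy does to a pair's gap, not the error of the harmonic treatment.

The gap of this pair moves by 0.5 kcal/mol, which lies within the 1.9 kcal/mol that covers eight cases of ten; the trifluoromethyl member has the lower barrier in electronic energy and in free energy alike: the order holds.

How often such an estimate holds was counted on some computed cases of the class; for further cases it may hold less often.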